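`c1cncc(-c2ccc([C:8]3=[CH:9][C:10](=[O:7])[C:5](=[O:4])[O:1]3)cc2)c1`

Take the bonds O1-C5 and C5-C10 and hold them in view as you read this reaction: `c1cncc(-c2ccc([C:8]3=[CH:9][C:10](=[O:7])[C:5](=[O:4])[O:1]3)cc2)c1>>c1cncc(-c2ccc([C:8]([CH:9]=[C:10]=[O:7])=[O:1])cc2)c1.[C-:5]#[O+:4]`. As drawn, from left to right, this step is a loss of carbon monoxide from a furan-2,3-dione to an alpha-oxoketene.

What is the reactant? Its core is a five-membered ring of O1, C5, C10, C9 and C8. Walk round it with me. O1 is the ring oxygen, joined by single bonds to C8 and to C5. C5 carries a double bond to O4, outside the ring, and its neighbour C10 carries a double bond to O7, also outside the ring, so you are looking at two adjacent carbonyl carbons. C9 bears one hydrogen and stands in a double bond to C8.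

What sits at C8? A benzene ring, and at the opposite position of that benzene ring a pyridine ring, linked through its carbon meta to the nitrogen. None of the atoms in these two rings carries a label, and both rings are drawn the same on each side of the arrow.

Now, what happens to C5? O1-C5 breaks and C5-C10 breaks, so the five-membered ring opens and C5 is bonded to O4 alone. C5-O4 rises to a triple bond, drawn with a negative charge on C5 and a positive charge on O4: that is the carbon monoxide.

And the other product? It is an open chain. O1-C8 rises to a double bond, which gives a ketone at C8, still bearing its benzene ring. C9-C8 drops to a single bond. C10-C9 rises to a double bond, and C10 now bears two double bonds, one to C9 and one to O7: that is the new ketene end, with its hydrogen still on C9.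

Both barriers count from the reactant at its lowest located minimum, at B3LYP-D3(BJ)/def2-SVP in the gas phase, with geometries and harmonic frequencies of that level; in this class one molecule passes through the saddle point. Added here is the change in zero-point energy, the energy that a molecule's vibrations keep even at absolute zero. In electronic energy 28.6 kcal/mol, with zero-point energy 25.8 kcal/mol: this reaction's correction comes to -2.8 kcal/mol. 313 reactions of the class are counted: their median correction is -2.8 kcal/mol, and four of five run from -3.0 kcal/mol to -2.5 kcal/mol. Among these reactions a correction of -2.8 kcal/mol brought the electronic barrier to the one with zero-point energy, within a margin of 0.3 kcal/mol, in at least four cases in five. Here: 28.6 kcal/mol less 2.8 kcal/mol leaves 25.8 kcal/mol, against 25.8 kcal/mol computed: 0.0 kcal/mol apart, inside the margin.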